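What has to change, bond by bond, to get from one side to the other of `c1cc([C:1](=[O:4])/[CH:5]=[CH:7]\[O:8][SiH3:9])ccn1>>c1cc(/[C:1]([O:4][SiH3:9])=[CH:5]/[CH:7]=[O:8])ccn1`?

The bond O4-Si9 has to form and the bond O8-Si9 has to break. As drawn, from left to right, this step is a 1,5-shift of a silyl group between the two oxygens of a silyl enol ether of a 1,3-dicarbonyl compound. On the left, C1 is a ketone carbon, double-bonded to O4 and single-bonded to C5. The molecule holds a pyridine ring of six atoms, one of them nitrogen. C1 is joined to the ring carbon opposite that nitrogen. C5 and C7 each carry one hydrogen and share a double bond, with C1 and O8 cis across it. O8 links C7 to Si9, and Si9 carries three hydrogens. O4 and O8 stand at the two ends of the chain O4, C1, C5, C7, O8. The silyl group passes from O8 to O4. C1-C5 rises to a double bond, and C5-C7 drops to a single bond. C7-O8 rises to a double bond, and O4-C1 drops to a single bond. On the right, C7 is an aldehyde carbon with O8 as its carbonyl oxygen, and O4 and C7 stand cis across the double bond between C1 and C5.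

Each barrier stands above the reactant at its lowest located minimum; the barriers told here are electronic energies, all at B3LYP-D3(BJ)/def2-SVP; a solvent model enters by single points alone, on the geometries optimised in the gas phase. This step has a barrier of 4.5 kcal/mol in a conductor-like polarizable continuum model of acetonitrile and one of 4.3 kcal/mol in the SMD (solvation model based on density) continuum model of acetonitrile, and the shift is -0.2 kcal/mol. With 171 steps of this class counted, this change of model moves the barrier by -0.2 kcal/mol in the median; -0.3 kcal/mol to -0.2 kcal/mol covers eight of ten steps; this step belongs to those counted and lies at the upper edge of that span. With a further step of the class in view, its barrier in the conductor-like model of acetonitrile less 0.2 kcal/mol stands for the one in the SMD model of acetonitrile; the margin on that is 0.1 kcal/mol (so far does the span reach from its median); that margin is on the change of model alone. Put to this step, the rule gives 4.5 kcal/mol less 0.2 kcal/mol, or 4.3 kcal/mol: to the tenth the barrier computed in the SMD model of acetonitrile; had nothing been taken off, 0.2 kcal/mol would lie between the two.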